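`[H]/[N:5]=[CH:7]/[C:2](=C)[C:8](C)(O)[NH2:3]`

Six atoms carry every change in this fragmentation: at the saddle point N5, C7, C2, C8, N3 and H3 form a ring. The reactant `[H]/[N:5]=[CH:7]/[C:2](=C)[C:8](C)(O)[NH2:3]` holds an imine nitrogen, N5, joined through C7 to the alkene carbon C2. That carbon is bonded to C8, which bears a methyl group, a hydroxyl group and the amino nitrogen N3 with its hydrogen H3. The drawn structures prescribe the bookkeeping. N3-H3 breaks and N5-H3 forms, so the hydrogen passes from one nitrogen to the other. C8-C2 breaks, and the molecule divides into `[H]/[N:3]=[C:8](\C)O` and `C=[C:2]=[CH:7][NH2:5]`. C8-N3 rises to a double bond, C7-C2 rises to a double bond, and N5-C7 drops to a single bond.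

What remains open is the price of this reorganisation, and how far that price depends on the method that evaluates it. How high is the barrier at the level that located the structures? What do the other levels give when they are applied as single points to the same saddle point and its flanking minima? A convention is needed for the energies: barriers are counted from the minimum at the reactant end of the path; unless something else is named they are given in electronic energy, in the gas phase, at B3LYP-D3(BJ)/def2-SVP.

For the step as optimised, the calculation gives a barrier of 43.3 kcal/mol in electronic energy above the minimum at the reactant end of the path at B3LYP-D3(BJ)/def2-SVP in the gas phase. The energy change across the step comes out as a reaction energy of 10.0 kcal/mol in electronic energy between the minima at the two ends of the path at B3LYP-D3(BJ)/def2-SVP in the gas phase. Removing the dispersion correction leaves a barrier of 43.6 kcal/mol in electronic energy above the minimum at the reactant end of the path at B3LYP/def2-SVP//B3LYP-D3(BJ)/def2-SVP in the gas phase. On that correction, at B3LYP-D3(BJ)/def2-SVP, in electronic energy, the D3(BJ) dispersion term moves the barrier, counted from the minimum at the reactant end of the path, by 0.3 kcal/mol, which counts as about the same.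

Next come the two levels that use the triple-zeta basis set. For the saddle point the calculation gives a barrier of 48.8 kcal/mol in electronic energy above the minimum at the reactant end of the path at M06-2X/def2-TZVP//B3LYP-D3(BJ)/def2-SVP in the gas phase. In terms of the shift, set against B3LYP-D3(BJ)/def2-SVP, M06-2X/def2-TZVP//B3LYP-D3(BJ)/def2-SVP raises the barrier, counted from the minimum at the reactant end of the path, by 5.5 kcal/mol, both in electronic energy in the gas phase. The accompanying energy change is a reaction energy of 13.7 kcal/mol in electronic energy between the minima at the two ends of the path at M06-2X/def2-TZVP//B3LYP-D3(BJ)/def2-SVP in the gas phase. The remaining level yields a barrier of 50.8 kcal/mol in electronic energy above the minimum at the reactant end of the path at ωB97M-V/def2-TZVP//B3LYP-D3(BJ)/def2-SVP in the gas phase, with a reaction energy of 14.5 kcal/mol in electronic energy between the minima at the two ends of the path at ωB97M-V/def2-TZVP//B3LYP-D3(BJ)/def2-SVP in the gas phase. For this one saddle point, set against B3LYP-D3(BJ)/def2-SVP, ωB97M-V/def2-TZVP//B3LYP-D3(BJ)/def2-SVP raises the barrier, counted from the minimum at the reactant end of the path, by 7.4 kcal/mol, both in electronic energy in the gas phase.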